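Look at the two ketenes first, and at what is drawn on them. The bromo member starts from `O=[C:8]=[CH:4]Br`, the fluoro member from `O=[C:8]=[CH:4]F`, and each meets the same aldehyde, `CCOC[CH:5]=[O:6]`. What is changed? One halogen, and it sits right on C4, the end carbon of the ketene, an atom that gains a bond. C4-C5 forms to the aldehyde carbon, and C8-O6 forms between the central ketene carbon and the aldehyde oxygen. The ethoxymethyl group on C5 is the same in both members. Each product is drawn with a four-membered ring.

What can you reason from that alone? The forecaster reasoned that O6 would add to C8 and that C4 would take on negative charge before it bonded to C5. It reasoned that the halogen would matter through how well it tolerated that charge. Fluorine should repel the charge with the lone pairs of a small atom, and the forecaster mistakenly thought it should also settle the ketene by donating into it, though fluorine in fact destabilizes a ketene. Large, polarizable bromine should spread the charge, and it should donate less into the ketene. The forecaster expected the bromo member to reach the transition state more easily, and it guessed a gap of definite size between the two.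

For the energies, barriers are counted from the separated molecules; unless something else is named they are given in electronic energy, in the gas phase, at ωB97M-V/def2-TZVP//B3LYP-D3(BJ)/def2-SVP. Take the direction of the effect: the blind forecast that the bromo member would have the lower barrier does not hold: the barrier in electronic energy above the separated molecules at ωB97M-V/def2-TZVP//B3LYP-D3(BJ)/def2-SVP in the gas phase for the fluoro member, 13.9 kcal/mol, is lower than that for the bromo member, 18.3 kcal/mol. The blind forecast of 2.5 kcal/mol for the gap by which the bromo member would lie below the other, both barriers taken in electronic energy above the separated molecules at ωB97M-V/def2-TZVP//B3LYP-D3(BJ)/def2-SVP in the gas phase, came out 6.9 kcal/mol too large. Going from the fluoro member to the bromo member, the barrier in electronic energy above the separated molecules at ωB97M-V/def2-TZVP//B3LYP-D3(BJ)/def2-SVP in the gas phase of the bromo member lies 4.4 kcal/mol above that of the fluoro member.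

Now open up each transition state. The halogen stands on C4. The next bond to ask about is C4-C5. How long is it at the saddle point? C4-C5 at the transition state of the fluoro member, 2.49 Å, is longer than that bond at the transition state of the bromo member, 2.33 Å. What about the other new bond, the one at the central ketene carbon? C8-O6 at the transition state of the bromo member, 1.77 Å, is longer than that bond at the transition state of the fluoro member, 1.72 Å.

Now a definition: bond orders are Wiberg bond orders in the IAO basis, at B3LYP-D3(BJ)/def2-SVP. With that, how far has each bond come? The two members are about the same in the share of its change in bond order that C4-C5 has made and the share of its change in bond order that C8-O6 has made, all at the transition state. Where on the path does each saddle point stand? The transition state is early in both members. And where does each step end? The reaction energy in electronic energy between the separate, relaxed molecules of the two sides at ωB97M-V/def2-TZVP//B3LYP-D3(BJ)/def2-SVP in the gas phase for the bromo member, -38.7 kcal/mol, is higher than that for the fluoro member, -46.2 kcal/mol.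

Which way does the C4-C5 distance at the transition state go with the barrier in this pair?

In this pair the lower barrier in electronic energy above the separated molecules at ωB97M-V/def2-TZVP//B3LYP-D3(BJ)/def2-SVP in the gas phase goes with the longer C4-C5 distance at the transition state.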